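`C=C/[CH:6]=[N+:8](\C)[CH2-:4].C/[CH:5]=[CH:1]\OC(F)(F)F`

I start with what both reactions share. Both use the alkene `C/[CH:5]=[CH:1]\OC(F)(F)F`, with its trifluoromethoxy group on C1 and its methyl group on C5. Both use a dipole built on C6, N8 and C4, with a methyl group on N8 and a methylene end at C4. I write out the vinyl member as drawn: `C=C/[CH:6]=[N+:8](\C)[CH2-:4].C/[CH:5]=[CH:1]\OC(F)(F)F>>C=C[C@H:6]1[N:8](C)[CH2:4][C@H:5](C)[C@@H:1]1OC(F)(F)F`. I read off the bonds. C6-C1 forms, C4-C5 forms, and C1-C5 and C6-N8 each drop to a single bond. The product holds a ring of five atoms, closed through N8.

Now the one change. It is the group on C6: a vinyl group in this member, an acetyl group in the dipole `[CH2-:4]/[N+:8](C)=[CH:6]/C(C)=O`. C6 is one of the atoms that takes on a new bond. The change therefore sits directly on a reacting atom.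

I set three questions and take them in turn. How high is each barrier? What differs at each transition state? Where does each step end?

Energies come one way throughout: unless the sentence names something else, read every energy as electronic energy at ωB97M-V/def2-TZVP on geometries from B3LYP-D3(BJ)/def2-SVP in the gas phase and every barrier as measured from the separated molecules. I take the barrier now. In the calculation, going from the acetyl member to the vinyl member lowers the barrier in electronic energy above the separated molecules at ωB97M-V/def2-TZVP//B3LYP-D3(BJ)/def2-SVP in the gas phase by 4.8 kcal/mol, from 5.0 kcal/mol to 0.2 kcal/mol.

On to the transition states, exo in each member, with the carbonyl group in the acetyl one turned s-cis to the reacting C6-N8 double bond beside it. Charges and bond orders need a convention too: charges are IAO charges and bond orders are Wiberg bond orders in the IAO basis, at B3LYP-D3(BJ)/def2-SVP. One fact comes straight away: the transition state is early in both members.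

The group stands on C6. The bond to ask about now is C6-C1, and with it the alkene carbons. Here the two members are about the same in the C6-C1 distance, the charge on C1 and the charge on C5, all at the transition state. That settles this bond for me, and I move across the dipole.

What about C4-C5, at the other end? C4-C5 at the transition state of the acetyl member, 2.26 Å, is shorter than that bond at the transition state of the vinyl member, 2.37 Å. I look inside each member next. For one, C6-C1 at the transition state of the acetyl member, 2.45 Å, is longer than C4-C5, 2.26 Å. For the other, C4-C5 at the transition state of the vinyl member, 2.37 Å, is shorter than C6-C1, 2.46 Å.

Now the two ends of the dipole, charge by charge. At the carbon that bears the group, the charge on C6 at the transition state of the acetyl member, -0.17 e, is more negative than that at the transition state of the vinyl member, -0.11 e. At the methylene end, the charge on C4 at the transition state of the acetyl member, -0.22 e, is more positive than that at the transition state of the vinyl member, -0.28 e.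

Where does each step finish? Here the reaction energy in electronic energy between the separate, relaxed molecules of the two sides at ωB97M-V/def2-TZVP//B3LYP-D3(BJ)/def2-SVP in the gas phase for the acetyl member, -61.5 kcal/mol, is higher than that for the vinyl member, -70.8 kcal/mol.

And the barrier beside the C4-C5 distance at the transition state?

In this pair the lower barrier in electronic energy above the separated molecules at ωB97M-V/def2-TZVP//B3LYP-D3(BJ)/def2-SVP in the gas phase goes with the longer C4-C5 distance at the transition state.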